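The diene `C/[CH:3]=[CH:5]/[CH:2]=[CH:9]/OC(C)=O` carries an acetoxy group on C9 and a methyl group on C3. The alkene `[CH2:6]=[CH:1]C(N)=O` carries a primary amide group on C1, while C6 is a plain methylene end. In the step `CC(=O)O/[CH:9]=[CH:2]/[CH:5]=[CH:3]/C.NC(=O)[CH:1]=[CH2:6]>>CC(=O)O[C@@H:9]1[CH:2]=[CH:5][C@H:3](C)[CH2:6][C@@H:1]1C(N)=O` the bonds C3-C6 and C9-C1 form, C5-C2 rises to a double bond, C3-C5, C2-C9 and C1-C6 drop to single bonds, and a cyclohexene results. The reacting atoms make a ring of six atoms at the transition state, in the endo shape.

How high would one guess the climb to be? The forecaster reasoned that the oxygen substituent activates the diene. It reasoned that the amide is only a moderate acceptor, weaker than an ester or an aldehyde. Substituents on both diene ends were expected to add some cost. For the reaction energy, the forecaster reasoned that trading two pi bonds for two sigma bonds should release much energy, and it thought that a substituted ring and the lost conjugation of the acetoxy group with the diene would take some of that back.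

A convention is needed now: what follows is electronic energy at ωB97M-V/def2-TZVP on geometries from B3LYP-D3(BJ)/def2-SVP in the gas phase wherever nothing else is named, with each barrier counted from the separated molecules. The saddle point then stands at a barrier of 14.2 kcal/mol in electronic energy above the separated molecules at ωB97M-V/def2-TZVP//B3LYP-D3(BJ)/def2-SVP in the gas phase. Concerning this height, the blind forecast of 22.0 kcal/mol for the barrier in electronic energy above the separated molecules at ωB97M-V/def2-TZVP//B3LYP-D3(BJ)/def2-SVP in the gas phase was 7.8 kcal/mol too high.

What lies on the product side? The cyclohexene comes with a reaction energy in electronic energy between the separate, relaxed molecules of the two sides at ωB97M-V/def2-TZVP//B3LYP-D3(BJ)/def2-SVP in the gas phase that comes to -46.6 kcal/mol. The blind forecast of -38.0 kcal/mol for the reaction energy in electronic energy between the separate, relaxed molecules of the two sides at ωB97M-V/def2-TZVP//B3LYP-D3(BJ)/def2-SVP in the gas phase was 8.6 kcal/mol too high.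

What does the kind of energy do to the same saddle point? Zero-point energy is the vibrational energy that a molecule keeps even in its lowest vibrational state. With it included, the calculation has a barrier of 16.5 kcal/mol in electronic energy with zero-point energy above the separated molecules at ωB97M-V/def2-TZVP//B3LYP-D3(BJ)/def2-SVP in the gas phase. Next comes a barrier of 15.3 kcal/mol in enthalpy above the separated molecules at ωB97M-V/def2-TZVP//B3LYP-D3(BJ)/def2-SVP in the gas phase. The free energy brings a barrier of 31.3 kcal/mol in free energy (harmonic, 1 atm) above the separated molecules at ωB97M-V/def2-TZVP//B3LYP-D3(BJ)/def2-SVP in the gas phase. With the other treatment of low modes one finds a barrier of 31.3 kcal/mol in free energy (low modes after Grimme, 1 atm) above the separated molecules at ωB97M-V/def2-TZVP//B3LYP-D3(BJ)/def2-SVP in the gas phase. A change of standard state leaves a barrier of 29.4 kcal/mol in free energy (low modes after Grimme, 1 M) above the separated molecules at ωB97M-V/def2-TZVP//B3LYP-D3(BJ)/def2-SVP in the gas phase.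

What do other levels say on the same geometries? Here, keeping the structures of the saddle point and of the minima on both sides as B3LYP-D3(BJ)/def2-SVP gave them, the barrier in electronic energy above the separated molecules in the gas phase is 7.0 kcal/mol at B3LYP-D3(BJ)/def2-SVP, 9.3 kcal/mol at M06-2X/6-31G(d), 9.5 kcal/mol at PBE0-D3(BJ)/def2-TZVP and 14.2 kcal/mol at ωB97M-V/def2-TZVP.

What does a surrounding medium do? For acetonitrile, going from the gas phase to the SMD (solvation model based on density) continuum model of acetonitrile at B3LYP-D3(BJ)/def2-SVP, in electronic energy, raises the barrier, counted from the separated molecules, by 1.8 kcal/mol. For toluene, going from the gas phase to the SMD (solvation model based on density) continuum model of toluene at B3LYP-D3(BJ)/def2-SVP, in electronic energy, raises the barrier, counted from the separated molecules, by 1.3 kcal/mol.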